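How does the step `CC(C)[S@:2](=[O:5])[S:3][CH2:6]c1ccc(C#N)cc1>>CC(C)[S:2][OH:5].N#Cc1ccc([CH:6]=[S:3])cc1` run, and how high is its barrier?

Let us begin with what the drawing tells us. S2 carries an isopropyl group and a doubly bonded oxygen, O5, and S2 is also joined to S3. S3 is bonded to C6, a methylene carbon. C6 bears H6 and a benzene ring with a cyano group in the para position. The isopropyl group stays on S2 throughout the step.

Now compare the two sides of the arrow. H6-O5 forms, while H6-C6 and S3-S2 break. S2-O5 drops to a single bond and C6-S3 rises to a double bond. The fragment around S2 leaves as `CC(C)SO`, and the fragment around C6 leaves as `N#Cc1ccc(C=S)cc1`.

The step drawn here, read from left to right, is a syn elimination of a thiosulfinate over five centres, giving a thiocarbonyl compound and a sulfenic acid.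

What could one foresee from the structures alone? The forecaster reasoned that S3-S2 was a weak, polarizable bond that could stretch at low cost. The hydrogen transfer was expected to be the stiffer motion, with H6 still short of a finished bond to O5. The forecaster thought S3-S2 would be further along than H6-O5 at the transition state. The forecaster argued that the soft S3-S2 bond and conjugation of the new double bond with the ring would ease the climb.

Now for the calculation, beginning with the geometry. The reactant end has an H6-C6 distance of 1.10 Å at the reactant end of the path and an S3-S2 distance of 2.25 Å. At the transition state the reacting atoms form a ring of five atoms. The optimised saddle point shows 1.22 Å for H6-O5 and 1.38 Å for H6-C6 and 2.53 Å for S3-S2 at the transition state. The forecast of 1.35 Å for H6-O5 turned out 0.13 Å too long. On the sulfur side, the forecast of 2.55 Å for S3-S2 turned out 0.02 Å too long, which counts as a hit.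

How far has each bond come? To answer that, note that the bond orders are of Wiberg's kind, in the IAO basis and the charges are IAO charges, at B3LYP-D3(BJ)/def2-SVP. H6-O5 has made 54% of its change in bond order at the transition state, and H6-C6 has made 56% of its change in bond order. S3-S2 has made 45% of its change in bond order. The blind forecast that S3-S2 would be further along than H6-O5 at the transition state has the numbers leaning against it: they put H6-O5 ahead, though not by enough on every measure for a firm call. For the two bonds to H6, H6-C6 and H6-O5 are about equally far along at the transition state, and along the path H6-C6 and H6-O5 change together. The saddle point is central, and the path runs in one stage.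

Which atoms carry the motion across the saddle point? The calculation finds a single imaginary frequency of 1346i cm-1 there. H6-O5 makes up 48% of the stretching of the three forming and breaking bonds in the imaginary mode, and H6-C6 makes up 52% of the stretching of the three forming and breaking bonds in the imaginary mode. S3-S2 makes up 0% of the stretching of the three forming and breaking bonds in the imaginary mode.

That leaves the height of the climb. Energies are given in electronic energy at ωB97M-V/def2-TZVP//B3LYP-D3(BJ)/def2-SVP in the gas phase and a barrier is counted from the minimum at the reactant end of the path, unless something else is named. The calculation gives a 23.7 kcal/mol barrier in electronic energy above the minimum at the reactant end of the path at ωB97M-V/def2-TZVP//B3LYP-D3(BJ)/def2-SVP in the gas phase. The blind forecast of 27.0 kcal/mol for the barrier in electronic energy above the minimum at the reactant end of the path at ωB97M-V/def2-TZVP//B3LYP-D3(BJ)/def2-SVP in the gas phase turned out 3.3 kcal/mol too high.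

And where does the step end? The path closes with a 16.4 kcal/mol reaction energy in electronic energy between the minima at the two ends of the path at ωB97M-V/def2-TZVP//B3LYP-D3(BJ)/def2-SVP in the gas phase.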